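`CCC[C:7]#[N+:9][S-:4].C[C:1](C=O)=[CH2:5]>>CCC[C:7]1=[N:9][S:4][CH2:5][C@@:1]1(C)C=O`

`COC(=O)C[C:7]#[N+:9][S-:4].C[C:1](C=O)=[CH2:5]>>COC(=O)C[C:7]1=[N:9][S:4][CH2:5][C@:1]1(C)C=O`

One class holds both reactions shown: taken from left to right as drawn, either one is a 1,3-dipolar cycloaddition of a nitrile sulfide to an alkene.

The single change between the two structures is the group on C7: a propyl group in the propyl member, a (methoxycarbonyl)methyl group in the (methoxycarbonyl)methyl member. On the left-hand side of each reaction stand two molecules. In the nitrile sulfide, C7 is triply bonded to N9 and N9 is singly bonded to S4, with a formal positive charge on N9 and a formal negative charge on S4. In the alkene, C1 carries a methyl group and a formyl group and is doubly bonded to the methylene carbon C5. On the right-hand side stands one uncharged molecule with a five-membered ring. The ring runs from C7 through N9, S4, C5 and C1 back to C7. In both reactions C7-C1 and S4-C5 are new bonds, C7-N9 is triple on the left and double on the right, and C1-C5 drops to a single bond. The changed group sits directly on C7, an atom whose bonds change, on both sides: on the nitrile carbon at the left, on the ring carbon at the right. In the (methoxycarbonyl)methyl member, one methylene carbon separates the ester group from C7.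

The four reaction energies are computed at B3LYP-D3(BJ)/def2-SVP for the gas phase; a difference of 1.0 kcal/mol or less is too close to call; above that, the lower reaction energy is the more negative or less positive one; a reaction energy is, for both members, the difference between the separate, relaxed molecules of the two sides, left-hand side subtracted from right-hand side; the structures of reactants and products were optimised once, at B3LYP-D3(BJ)/def2-SVP, and their harmonic frequencies come from that level too; in the free energies the temperature is 298.15 K and each molecule is an ideal gas at 1 atm; two molecules end as one in both reactions: translation and rotation are given up for vibration, a loss of entropy that the free energy counts and the electronic energy does not.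

In electronic energy the reaction energy of the propyl member is -37.2 kcal/mol and that of the (methoxycarbonyl)methyl member -42.1 kcal/mol, so that the (methoxycarbonyl)methyl member lies 4.9 kcal/mol lower.

The propyl member has a reaction energy of -20.0 kcal/mol in free energy, the (methoxycarbonyl)methyl member one of -24.1 kcal/mol; the difference comes to 4.1 kcal/mol, and the lower value belongs to the (methoxycarbonyl)methyl member.

Subtracting the propyl member's reaction energy from the (methoxycarbonyl)methyl member's gives the energy of a formal exchange: the (methoxycarbonyl)methyl member's reaction forwards, the propyl member's backwards.

From electronic energy to free energy, +17.2 kcal/mol is the shift of the propyl member's reaction energy and +18.0 kcal/mol that of the (methoxycarbonyl)methyl member's; the difference between the two changes by 0.8 kcal/mol, from -4.9 kcal/mol to -4.1 kcal/mol.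

For 1,131 pairs from 621 reactions of the class, one reaction energy shifts by 17.4 kcal/mol and a pair's difference by 0.7 kcal/mol (median sizes); in eight pairs out of ten the difference changes by 1.4 kcal/mol at most; a lower member is named in electronic energy in 879 pairs; in free energy that member stays lower in 802, gives way in none, and the call is too close in 77; this pair is part of that count.

On a further pair from this class, take the difference as it stands in electronic energy and use that value in free energy: eight pairs out of ten stay within 1.4 kcal/mol; the lower member stays the lower in 802 of 879 pairs that can be ranked; one reaction energy alone shifts by 17.4 kcal/mol in the median, at least double the 0.7 kcal/mol of a difference; the counts compare one setting with the other and give no verdict on the harmonic treatment.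

The rule, applied to this pair, misses by 0.8 kcal/mol, within the 1.4 kcal/mol allowed; and the (methoxycarbonyl)methyl member keeps the lower reaction energy from electronic energy to free energy.

How often such an estimate holds was counted on some computed cases of the class; for further cases it may hold less often.

B3LYP-D3(BJ)/def2-SVP puts the electronic reaction energies too high: on the same geometries ωB97M-V/def2-TZVP gives -44.6 kcal/mol for the propyl member and -50.4 kcal/mol for the (methoxycarbonyl)methyl member.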